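`[H]/N=[C:7](O)\[N+:5](N)=[C-:9]\C`

C7-C9 and C7-N5 are the bonds to be made and broken in `[H]/N=[C:7](O)\[N+:5](N)=[C-:9]\C>>[H]/N=[C:7](O)\[C:9](C)=[N:5]\N`. A carbon-carbon bond forms and a carbon-nitrogen bond breaks: this step and the other members of its class, steps that start from one molecule, taken from a public data set and computed anew, share this pattern of bonds. In the steps of one class the same bonds change and the same ones share an atom; the members have at most 10 non-hydrogen atoms.

What kind of molecule is the reactant? It has no ring, and its two formal charges stand on neighbouring atoms, N5 and C9.

What is bonded to C7 in the reactant? C7 bears a hydroxyl group, is doubly bonded to an imino nitrogen that carries one hydrogen, and has N5 as its third neighbour.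

What stands at N5 and C9? N5 carries the formal positive charge, an amino group and C7, and it is doubly bonded to C9. C9 carries the formal negative charge and a methyl group, and it has N5 as its other neighbour.

How are the reacting atoms linked? C7 is the atom common to both changing bonds, and the drawn reactant joins the three atoms in the chain C7, N5, C9.

What is new in the product? The new bond C7-C9 gives C9 three neighbours: C7, the methyl group and N5. The formal charges on N5 and C9 are gone. C7 now has C9 as its third neighbour, and N5 bears the amino group and C9.

The two barriers told here count from the minimum at the reactant end of the path; in this class one molecule passes through the saddle point; all at B3LYP-D3(BJ)/def2-SVP in the gas phase, the geometries and harmonic frequencies too. No vibration is ever at rest; what all of them keep at absolute zero is the zero-point energy, and its change enters the barrier. This step has an electronic barrier of 30.0 kcal/mol; with zero-point energy it stands at 28.3 kcal/mol: a correction of -1.7 kcal/mol. Among 135 steps of this class the correction runs from -2.8 kcal/mol to -1.0 kcal/mol in four cases of five, with -1.7 kcal/mol as its median; the step told here lies inside that range. With only the electronic barrier of a further step in hand: take off 1.7 kcal/mol, keep 1.1 kcal/mol as margin; at least four of five counted steps lay inside. 30.0 kcal/mol less 1.7 kcal/mol leaves 28.3 kcal/mol; computed: 28.3 kcal/mol; the gap, 0.0 kcal/mol, lies inside the margin.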